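Look at `CC[C:5](C)=[C:4]=O.C[C:2]1=[CH:7]C1>>CC[C@:5]1(C)[C:4](=O)[C@H:7]2C[C@@:2]12C`, and start with the bonds that have to be made and broken. C5-C2 and C4-C7 are the two bonds that form. Nothing breaks outright, yet two double bonds each give up their second bond: C5-C4 drops to a single bond, and C7-C2 drops to a single bond.

What are you starting from? On the left you have a ketene: C5 carries an ethyl group and a methyl group and is joined by a double bond to C4, which holds the oxygen by a second double bond. Beside it stands a cyclopropene: C2 carries a methyl group, C7 carries a hydrogen, and the third ring atom is a methylene carbon bonded to both of them.

Which end meets which? The labels tell you: C5 pairs with C2, and C4 pairs with C7. Each end of the new C5-C2 bond bears a methyl group, and C7 is the one labelled carbon with a hydrogen on it.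

What do you get? The product as drawn is a four-membered ketone ring fused to a three-membered ring. Walk round the ketone ring and you pass C5, C4, C7 and C2, then return to C5. The two rings share C7-C2, and the methylene carbon stays bonded to both of its ends. C4 remains a carbonyl carbon, now with C5 and C7 as its neighbours. The ethyl and methyl groups stay on C5, and the drawn product has stereocentres at C5, C7 and C2.

How high is the pass between the two partners and this product?

Each number in a solvent rests on single points at the gas-phase geometries, in electronic energy at B3LYP-D3(BJ)/def2-SVP, and is set against the gas phase; the barrier is counted from the complex of the two partners; up to 0.5 kcal/mol counts as about the same. For this step the calculation finds a barrier of 23.8 kcal/mol in the gas phase. The conductor-like model lowers the barrier by 3.2 kcal/mol in acetonitrile and lowers it by 1.7 kcal/mol in toluene. SMD lowers the barrier by 3.0 kcal/mol in acetonitrile and lowers it by 1.4 kcal/mol in toluene. Which of the two continuum models is used, the conductor-like one or SMD, moves the barrier by no more than 0.5 kcal/mol for either solvent. The charges are IAO charges. The labelled atoms are, as drawn, the ketene carbons C5 and C4 and the ring carbons C2 and C7; C5-C2 and C4-C7 form between them, while C5-C4 and C7-C2 each drop to a single bond. At the transition state the labelled atoms bear about as much charge, signs aside, as at the reactant end of the path. Of every 100 steps computed alike whose labelled atoms bear about as much charge, signs aside, at the transition state, acetonitrile in the conductor-like model lowers the barrier in 51, leaves it about the same in 33 and raises it in 16: this step is one of the 51 with the lower barrier; in SMD acetonitrile lowers this step's barrier.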